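The reactant `C[N:7](/[C:2](N)=[N:5]\N)[CH:4](C)[CH3:1]` has N7 bonded to a methyl group, to C2 and to C4. C4 is the carbon of an isopropyl group that is attached to nitrogen, and C1 is one of the two methyl carbons on C4, with H1 among its hydrogens. C2 carries an amino group and stands in a double bond to N5, and N5 carries an amino group of its own. The bonds of the molecule thus connect N5 to H1 through a chain that runs over C2, N7, C4 and C1.

The reaction as drawn is `C[N:7](/[C:2](N)=[N:5]\N)[CH:4](C)[CH3:1]>>C[CH:4]=[CH2:1].C/[N:7]=[C:2](\N)[NH:5]N`. Read from left to right, it moves H1 from C1 to N5: the N5-H1 bond forms, and the C1-H1 and C4-N7 bonds break. C4-C1 rises to a double bond, N7-C2 rises to a double bond, and C2-N5 drops to a single bond. One molecule thus becomes two: an alkene holding C4 and C1, and a second product holding N7, C2 and N5.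

In the calculation the reacting atoms form a ring of six atoms at the saddle point. That saddle point and the minima on both sides were optimised at B3LYP-D3(BJ)/def2-SVP in the gas phase. The other levels, B3LYP/def2-SVP, M06-2X/def2-TZVP and ωB97M-V/def2-TZVP, are single points on those optimised structures. Two questions are open. How far does the barrier of this step differ from level to level? And where does each level place it?

Unless something else is named, an energy here is an electronic energy at B3LYP-D3(BJ)/def2-SVP in the gas phase, and a barrier is counted from the minimum at the reactant end of the path. What does the dispersion term contribute at this saddle point? At B3LYP-D3(BJ)/def2-SVP, in electronic energy, the D3(BJ) dispersion term moves the barrier, counted from the minimum at the reactant end of the path, by 0.4 kcal/mol, which counts as about the same. The next level changes functional and basis set at once. Set against B3LYP-D3(BJ)/def2-SVP, M06-2X/def2-TZVP//B3LYP-D3(BJ)/def2-SVP raises the barrier, counted from the minimum at the reactant end of the path, by 4.6 kcal/mol, both in electronic energy in the gas phase. The remaining level also differs in both respects. Set against B3LYP-D3(BJ)/def2-SVP, ωB97M-V/def2-TZVP//B3LYP-D3(BJ)/def2-SVP raises the barrier, counted from the minimum at the reactant end of the path, by 4.5 kcal/mol, both in electronic energy in the gas phase.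

How high, then, is the barrier itself? With the saddle point and the minima on both sides kept as optimised at B3LYP-D3(BJ)/def2-SVP, the barrier in electronic energy above the minimum at the reactant end of the path in the gas phase comes to 49.3 kcal/mol at B3LYP-D3(BJ)/def2-SVP, 49.7 kcal/mol at B3LYP/def2-SVP, 53.9 kcal/mol at M06-2X/def2-TZVP and 53.8 kcal/mol at ωB97M-V/def2-TZVP.

The two ends of the path raise a separate question: what energy separates them? The step carries a 12.1 kcal/mol reaction energy in electronic energy between the minima at the two ends of the path at B3LYP-D3(BJ)/def2-SVP in the gas phase. Beside it stands a 9.1 kcal/mol reaction energy in electronic energy between the minima at the two ends of the path at B3LYP/def2-SVP//B3LYP-D3(BJ)/def2-SVP in the gas phase. The calculation then assigns the step a 10.6 kcal/mol reaction energy in electronic energy between the minima at the two ends of the path at M06-2X/def2-TZVP//B3LYP-D3(BJ)/def2-SVP in the gas phase. For the remaining level the entry is a 10.2 kcal/mol reaction energy in electronic energy between the minima at the two ends of the path at ωB97M-V/def2-TZVP//B3LYP-D3(BJ)/def2-SVP in the gas phase.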